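The ketone `C[C@H:2]1[CH:6]=[C:9](c2ccc(Br)cc2)[CH2:8][C:3]1=[O:1]` is a five-membered ring in which the carbonyl carbon C3 stands between two different neighbours. C2 carries a methyl group and a hydrogen, and C8 is a methylene carbon. Each of these is joined to one end of the ring double bond: C2 to C6, and C8 to C9. C9 also bears the para-bromophenyl group, while C6 bears a hydrogen. The step is drawn as `C[C@H:2]1[CH:6]=[C:9](c2ccc(Br)cc2)[CH2:8][C:3]1=[O:1]>>C/[CH:2]=[CH:6]\[C:9](c1ccc(Br)cc1)=[CH2:8].[C-:3]#[O+:1]`. The step drawn here, read from left to right, is a cheletropic loss of carbon monoxide from a cyclic ketone to a diene.

Read from the drawing, C2-C3 and C8-C3 break, so C3 and O1 leave as carbon monoxide, in which C3-O1 is drawn as a triple bond. In the remaining four-carbon chain, C2-C6 rises to a double bond, C9-C8 rises to a double bond, and C6-C9 drops to a single bond.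

The saddle point and the minima on both sides were optimised at B3LYP-D3(BJ)/def2-SVP, and each other level here is a single point on those geometries. What does it cost to reach this saddle point from the ketone? How far does that number differ from one level to the next? And what separates the ketone from the two products at each level?

Unless something else is named, an energy here is an electronic energy at B3LYP-D3(BJ)/def2-SVP in the gas phase, and a barrier is counted from the reactant at its lowest located minimum. The loss of carbon monoxide from the ketone meets a 58.0 kcal/mol barrier in electronic energy above the reactant at its lowest located minimum at B3LYP-D3(BJ)/def2-SVP in the gas phase. The first single point on those geometries yields a 53.9 kcal/mol barrier in electronic energy above the reactant at its lowest located minimum at B3LYP-D3(BJ)/def2-TZVP//B3LYP-D3(BJ)/def2-SVP in the gas phase. The second single point yields a 58.0 kcal/mol barrier in electronic energy above the reactant at its lowest located minimum at M06-2X/def2-TZVP//B3LYP-D3(BJ)/def2-SVP in the gas phase.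

Now the two sides of the step. The ketone and its two products are separated by a 32.5 kcal/mol reaction energy in electronic energy between the separate, relaxed molecules of the two sides at B3LYP-D3(BJ)/def2-SVP in the gas phase. The first single point yields a 25.9 kcal/mol reaction energy in electronic energy between the separate, relaxed molecules of the two sides at B3LYP-D3(BJ)/def2-TZVP//B3LYP-D3(BJ)/def2-SVP in the gas phase. The second yields a 25.9 kcal/mol reaction energy in electronic energy between the separate, relaxed molecules of the two sides at M06-2X/def2-TZVP//B3LYP-D3(BJ)/def2-SVP in the gas phase.

Each single point can now be set beside the level of the geometries, in the same order. Going from B3LYP-D3(BJ)/def2-SVP to B3LYP-D3(BJ)/def2-TZVP//B3LYP-D3(BJ)/def2-SVP, in electronic energy in the gas phase, lowers the barrier, counted from the reactant at its lowest located minimum, by 4.1 kcal/mol. For the second single point, going from B3LYP-D3(BJ)/def2-SVP to M06-2X/def2-TZVP//B3LYP-D3(BJ)/def2-SVP, in electronic energy in the gas phase, moves the barrier, counted from the reactant at its lowest located minimum, by 0.1 kcal/mol, which counts as about the same.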